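A: Take `C[C:2](=[CH2:1])[CH2:7][O:3][S@@:6](=O)C(F)F>>C[C:2]([CH2:1][S:6](=O)(C(F)F)=[O:3])=[CH2:7]`. S6 carries a difluoromethyl group and a second oxygen, and O3 ties it to the methylene C7. C7 sits on C2, which also bears a methyl group and the double bond to the methylene end C1.

B: Does the sulfur keep its difluoromethyl group through the step?

A: As drawn, yes, and its second oxygen too. The three-carbon unit hangs on O3 on the left and on S6 directly on the right.

B: Which bonds must change?

A: C1-S6 forms and C7-O3 breaks. C1-C2 drops to a single bond, C2-C7 rises to a double bond, and O3-S6 rises to a double bond. The atoms S6, O3, C7, C2 and C1 make a chain, and the new bond joins its two ends. At the saddle point the reacting atoms form a ring of five atoms.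

A: As drawn, from left to right, this step is a [2,3] rearrangement of an allyl sulfinate to an allyl sulfone.

B: Where do the geometries come from?

A: The saddle point and the minima on both sides were optimised at B3LYP-D3(BJ)/def2-SVP. The other levels are single points on those geometries.

B: Then two things are open. How high is the barrier at each level, and how far apart are the numbers?

A: Shifts first, then barriers. Energies are given in electronic energy at B3LYP-D3(BJ)/def2-SVP in the gas phase and a barrier is counted from the reactant at its lowest located minimum, unless something else is named.

B: What does the first single-point level do?

A: With B3LYP-D3(BJ)/def2-SVP as the reference, M06-2X/6-31G(d)//B3LYP-D3(BJ)/def2-SVP gives a barrier, counted from the reactant at its lowest located minimum, that is 7.8 kcal/mol higher, in electronic energy in the gas phase.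

B: And the second single-point level?

A: With B3LYP-D3(BJ)/def2-SVP as the reference, ωB97X-D/def2-TZVP//B3LYP-D3(BJ)/def2-SVP moves the barrier, counted from the reactant at its lowest located minimum, by no more than 0.1 kcal/mol, in electronic energy in the gas phase: the two values count as about the same.

B: Those are differences. What are the barriers themselves?

A: Level after level on the same structures (the saddle point and the minima on both sides, from B3LYP-D3(BJ)/def2-SVP), the barrier in electronic energy above the reactant at its lowest located minimum in the gas phase reads 35.6 kcal/mol at B3LYP-D3(BJ)/def2-SVP, 43.4 kcal/mol at M06-2X/6-31G(d) and 35.5 kcal/mol at ωB97X-D/def2-TZVP.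

B: Now the far end of the path, with C1 bound to S6 and both oxygens double-bonded to it. What is the reaction energy, in the same order of levels?

A: The calculation arrives at a reaction energy that comes to 4.2 kcal/mol between the reactant and the product, each at its lowest located minimum, in electronic energy at B3LYP-D3(BJ)/def2-SVP in the gas phase. Next comes a reaction energy that comes to 2.8 kcal/mol between the reactant and the product, each at its lowest located minimum, in electronic energy at M06-2X/6-31G(d)//B3LYP-D3(BJ)/def2-SVP in the gas phase. The third entry is a reaction energy that comes to -10.2 kcal/mol between the reactant and the product, each at its lowest located minimum, in electronic energy at ωB97X-D/def2-TZVP//B3LYP-D3(BJ)/def2-SVP in the gas phase.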